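Let us begin with what the forecaster had in front of it: the drawn structures, the list of bonds that change, the level, the medium and the question asked. It had no energy, no length and no charge from the calculation. We put the same drawing on the board: `[H]/N=[C:8](\[NH:5][C:9](=C)N)[N:3](C)C>>[H]/N=[C:8](\[NH-:5])[N+:3](C)(C)[C:9](=C)N`.

Let us read it slowly. C8 carries three nitrogens: N3, which bears two methyl groups, N5, and a third nitrogen joined to it by a double bond. In the reactant N5 holds a hydrogen and C9, and C9 carries an amino group and a methylene end. In the product C9 sits on N3, which now has four bonds to carbon and a formal positive charge, while N5 keeps its hydrogen and has a formal negative charge. One bond forms, N3-C9, and one breaks, N5-C9. C9 moves from one nitrogen to the other across C8, and the reacting atoms form a ring of four atoms at the transition state.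

What would somebody expect from this drawing alone? The forecaster reasoned that the product would carry separated charges with nothing around to ease them. It reasoned that such a product would lie above the neutral reactant. The forecaster argued that the barrier would be at least as large as that energy cost. It reasoned that C9 would have no empty orbital ready for the lone pair of N3, since its own amino group would already push on its pi system. The forecaster judged that N3 would be a weak nucleophile toward such a carbon. It concluded that nothing in the structure would lower the barrier. The forecaster pictured a late transition state, with N3-C9 already fairly short and N5-C9 stretched a good deal.

Now for the calculation, and a word on what its energies mean: unless something else is named, an energy here is an electronic energy at ωB97M-V/def2-TZVP on geometries from B3LYP-D3(BJ)/def2-SVP in the gas phase, and a barrier is counted from the minimum at the reactant end of the path. We ask first for the height of the climb. On the geometries optimised at B3LYP-D3(BJ)/def2-SVP, the saddle point's and those of the minima on both sides, the barrier in electronic energy above the minimum at the reactant end of the path in the gas phase comes to 62.9 kcal/mol at B3LYP-D3(BJ)/def2-SVP, 61.6 kcal/mol at M06-2X/def2-TZVP and 60.6 kcal/mol at ωB97M-V/def2-TZVP. The blind forecast of 55.0 kcal/mol for the barrier in electronic energy above the minimum at the reactant end of the path at ωB97M-V/def2-TZVP//B3LYP-D3(BJ)/def2-SVP in the gas phase was 5.6 kcal/mol too low. Next to that climb stands a reaction energy in electronic energy between the minima at the two ends of the path at ωB97M-V/def2-TZVP//B3LYP-D3(BJ)/def2-SVP in the gas phase that comes to 32.2 kcal/mol.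

The path itself comes next. The path has a single stage, and the crossing comes with a single imaginary frequency of 549i cm-1. Which bonds carry that motion? N3-C9 makes up 36% of the stretching of the two forming and breaking bonds in the imaginary mode, and N5-C9 makes up 64% of the stretching of the two forming and breaking bonds in the imaginary mode.

Take the bond that breaks: the geometries give N5-C9 measuring 1.41 Å at the reactant end of the path and N5-C9 measuring 1.79 Å at the transition state. The forecast of 2.05 Å for N5-C9 was 0.26 Å too long. For the new bond we write down N3-C9 measuring 1.49 Å at the product end of the path and N3-C9 measuring 1.76 Å at the transition state. The forecast of 1.75 Å for N3-C9 was 0.01 Å too short, which counts as a hit.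

We turn to the electrons. Bond orders are Wiberg bond orders in the IAO basis and charges are IAO charges, at B3LYP-D3(BJ)/def2-SVP. The nitrogen that takes up C9 shows N3 with a charge of -0.21 e at the reactant end of the path and N3 with a charge of -0.03 e at the transition state. The nitrogen that C9 leaves shows N5 with a charge of -0.34 e at the reactant end of the path and N5 with a charge of -0.48 e at the transition state. The migrating atom itself has C9 with a charge of 0.23 e at the reactant end of the path and C9 with a charge of 0.28 e at the transition state.

On the board we set a bond order of 0.60 for N3-C9 beside a bond order of 0.53 for N5-C9. The two bonds from C8 to these nitrogens carry a bond order of 0.86 for N3-C8 and a bond order of 1.33 for N5-C8. How far has each of the two main bonds come? N3-C9 has covered 65% of the way to its product bond order, and N5-C9 has covered 51% of the way to its product bond order. On average the two forming and breaking bonds stand at 58% of their change in bond order. The look of the whole structure is our last question. The blind forecast that the transition state would be late does not hold: this is a central transition state.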